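The case pairs the three-atom unit of `C/[N+:9]([CH2-:5])=[CH:4]\C#N` with the alkene `CO[C:8](C)=[CH2:3]`. As drawn, N9 carries a formal positive charge and a methyl group. On one side of N9 stands C5, an unsubstituted methylene end with the formal negative charge. On the other side stands C4, which bears one hydrogen and the cyano group. In the alkene, C3 is a plain methylene end, while C8 holds both a methyl group and a methoxy group. The two substituted carbons, C4 and C8, do not meet each other in this pairing. C4 is joined to the methylene end C3, and C8 is joined to the methylene end C5.

The product `CO[C@@:8]1(C)[CH2:5][N:9](C)[C@@H:4](C#N)[CH2:3]1` is a five-membered ring with one nitrogen in it. Two bonds form, C4-C3 and C5-C8. Within the alkene, C3-C8 drops to a single bond, and so does N9-C4 within the three-atom unit. The formal charges of the first partner are gone in the product, and N9 is a neutral amine nitrogen bearing its methyl group. The calculated path is the exo one. Endo and exo go by the alkene's methyl group here, and not by its ether group.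

Several questions remain open once the structures have been read. Do the two new bonds arise in a single passage over one saddle point, or is there a stop on the way? Where along the bond changes does the saddle point lie? How high is it? And has one of the two new bonds come further than the other there, given that the four carbon termini carry such different groups?

Two conventions are needed for what comes next. On the electronic measures, the bond orders are of Wiberg's kind, in the IAO basis and the charges are IAO charges. On the energies, unless something else is named, an energy here is an electronic energy at B3LYP-D3(BJ)/def2-SVP in the gas phase, and a barrier is counted from the complex of the two partners. As to the overall form, the path runs in one stage.

The path can now be followed from the reactant end, with attention to the two carbon-carbon separations and to the energy that goes with them. In the calculation, 26% into the stretch of the path in which the bonds change, the electronic energy at B3LYP-D3(BJ)/def2-SVP in the gas phase stands at 7.5 kcal/mol above the complex of the two partners; C4-C3 is 2.51 Å long (bond order 0.17), C5-C8 is 2.48 Å long (0.18).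

The next matter is the location of the top. According to the computed profile, the transition state lies at 38% of the stretch of the path in which the bonds change, and judged by how far the bond changes have come, the transition state is early. At that point the two new bonds can be set side by side: C5-C8 and C4-C3 are about equally far along at the transition state. The midpoints of the two changes lie beyond the saddle point: C4-C3 is half changed at 54% of the stretch of the path in which the bonds change, and C5-C8 is half changed at 51% of that stretch.

The height of the saddle point is available from two treatments of the same geometry. The path's own profile yields a barrier in electronic energy above the complex of the two partners at B3LYP-D3(BJ)/def2-SVP in the gas phase that comes to 8.6 kcal/mol. A single-point evaluation returns a barrier in electronic energy above the complex of the two partners at ωB97M-V/def2-TZVP//B3LYP-D3(BJ)/def2-SVP in the gas phase that comes to 10.4 kcal/mol.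

What remains is the product end of the path, where the ring is closing and the two separations can be read against the lengths of ordinary single bonds between carbons. There, 97% into the stretch of the path in which the bonds change, the electronic energy at B3LYP-D3(BJ)/def2-SVP in the gas phase stands at 32.7 kcal/mol below the complex of the two partners; C4-C3 is 1.76 Å long (bond order 0.88), C5-C8 is 1.65 Å long (0.91).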